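`CC(C)O[C:3]1=[CH:5][C@H:2]2O[C@@H:7]1[CH:4]=[CH:8]2>>CC(C)O[C:3]#[CH:5].o1[cH:2][cH:8][cH:4][cH:7]1`

`Fc1cc(F)cc([C:3]2=[CH:5][C@@H:2]3O[C@H:7]2[CH:4]=[CH:8]3)c1>>Fc1cc(F)cc([C:3]#[CH:5])c1.o1[cH:2][cH:8][cH:4][cH:7]1`

The pair shown is made of two reactions of a single class: from left to right as drawn, a retro-Diels-Alder loss of an alkyne from a 7-oxanorbornadiene to a furan each time.

One swap separates the two drawings: the group on C3. In the isopropoxy member an isopropoxy group is joined to C3 through its oxygen; in the 3,5-difluorophenyl member a 3,5-difluorophenyl ring is joined there through one of its ring carbons. The left-hand side of each reaction is one bridged molecule: a six-membered carbon ring, C2, C5, C3, C7, C4, C8, with an oxygen bridging C2 and C7, and with two double bonds, C3-C5 and C8-C4. The right-hand side of each reaction is two molecules. One is furan, a ring of C2, C8, C4, C7 and the oxygen, and it is the same molecule in both reactions. The other is a terminal alkyne made of C3 and C5, and it carries the changed group. C2-C5 and C7-C3 break. No bond appears between atoms that are unbonded on the left. Among the bonds that remain, C2-C8 and C4-C7 each rise to a double bond, C8-C4 drops to a single bond and C3-C5 rises to a triple bond. On the left-hand side the changed group sits directly on C3, an atom whose bonds change: C3 is one end of the breaking C7-C3 bond and one end of C3-C5. On the right-hand side it sits on C3 still, at one end of the triple bond, with the hydrogen-bearing C5 at the other end.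

Both reaction energies are defined alike: the difference between the separate, relaxed molecules of the two sides, with the left-hand side subtracted; only the medium changes; the reaction energies stay electronic and at B3LYP-D3(BJ)/def2-SVP; lower means more negative or less positive, and a lower member is named only where the two differ by more than 1.0 kcal/mol; the structures of reactants and products were optimised once, in the gas phase, and both media use them.

The isopropoxy member has a reaction energy of 19.1 kcal/mol in the gas phase, the 3,5-difluorophenyl member one of 13.0 kcal/mol: a difference of 6.1 kcal/mol, and the 3,5-difluorophenyl member lies lower.

For the reaction energy in a conductor-like polarizable continuum model of acetonitrile the calculation returns 18.3 kcal/mol for the isopropoxy member and 13.2 kcal/mol for the 3,5-difluorophenyl member; the 3,5-difluorophenyl member's reaction energy is the lower of the two, by 5.1 kcal/mol.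

Run the 3,5-difluorophenyl member's reaction forwards and the isopropoxy member's backwards, on paper: the energy of that exchange is the 3,5-difluorophenyl member's reaction energy less the isopropoxy member's.

The step from the gas phase to the conductor-like model of acetonitrile changes the reaction energy of the isopropoxy member by -0.8 kcal/mol and that of the 3,5-difluorophenyl member by +0.2 kcal/mol; the difference was -6.1 kcal/mol and becomes -5.1 kcal/mol: a change of 1.0 kcal/mol.

For 202 pairs from 157 reactions of the class, signs aside, the median is 1.0 kcal/mol for a reaction energy's shift and 0.4 kcal/mol for a difference's change, and 0.8 kcal/mol bounds the change in eight pairs out of ten; 108 pairs can be ranked in the gas phase, and in the conductor-like model of acetonitrile the ranking is unchanged in 99, reversed in none and lost, as too close, in 9; that count includes this pair.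

On a further pair from this class, take the difference as it stands in the gas phase and use that value in the conductor-like model of acetonitrile: eight pairs out of ten stay within 0.8 kcal/mol; the lower member stays the lower in 99 of 108 pairs that can be ranked; for a single reaction energy the median shift is 1.0 kcal/mol, two times the difference's 0.4 kcal/mol or more; whether the continuum model is right in itself, these counts do not say.

This pair: a change of 1.0 kcal/mol in the difference, outside the 0.8 kcal/mol that covers eight pairs in ten; the 3,5-difluorophenyl member stays the lower member, in the gas phase and in the conductor-like model of acetonitrile.

How often such an estimate holds was counted on some computed cases of the class; for further cases it may hold less often.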